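What does `[C-]#[N+]C(F)F` do with `CSc1nnc(SC)nn1`, and how high is the way there?

Good question, and the place to begin is the drawing itself: `FC(F)[N+:6]#[C-:3].CS[c:10]1[n:2][n:5][c:11](SC)[n:1][n:4]1>>CS[C@:10]12[C:3](=[N:6]C(F)F)[C@:11](SC)([N:5]=[N:2]1)[N:1]=[N:4]2`. On the left stands the isocyanide. Its terminal carbon, C3, bears no other group and has a triple bond to N6, and N6 carries the difluoromethyl group. The other partner is a six-membered ring of four nitrogen atoms and two carbon atoms. Its two carbons, C10 and C11, stand opposite each other, and each holds a methylthio group. C10 has N2 and N4 as ring neighbours, and C11 has N1 and N5. The nitrogens are paired: N2 is bonded to N5, and N1 to N4.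

The step drawn here, read from left to right, is a [4+1] cycloaddition of an isocyanide to a 1,2,4,5-tetrazine.

Now compare the two sides of the arrow. Nothing leaves: every atom on the left is still there on the right. Two bonds form, C3-C10 and C3-C11, so the one carbon C3 ends up joined to both ring carbons, and each of those still holds its methylthio group. C3 stays joined to N6, now through a double bond. N4-N1 and N5-N2 rise to double bonds. C10-N4, C10-N2, N1-C11 and C11-N5 drop to single bonds.

The drawing tells us which bonds are at stake. The energies along the way are what it leaves open, and for those we turn to the calculation. Unless the sentence names something else, read every energy as electronic energy at B3LYP-D3(BJ)/def2-SVP in the gas phase and every barrier as measured from the complex of the two partners. Also, by bond order is meant the Wiberg bond order in the IAO basis.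

Keep your eye on C3 and its distances to the two ring carbons, C10 and C11: at 2% of the stretch of the path in which the bonds change, the electronic energy at B3LYP-D3(BJ)/def2-SVP in the gas phase is 13.3 kcal/mol above the complex of the two partners, with C3-C10 at 2.54 Å (bond order 0.05), C3-C11 at 2.59 Å (0.05).

Where does the transition state lie? The transition state comes at 48% of the stretch of the path in which the bonds change. How far have the two forming bonds come there? The two forming bonds have made 46% of their change in bond order at the transition state, on average: by that measure (under 40% early, over 60% late) it is central; where it lies on the way, in per cent of the stretch, is another measure. And how high is that transition state? The climb comes out as a 27.1 kcal/mol barrier in electronic energy above the complex of the two partners at B3LYP-D3(BJ)/def2-SVP in the gas phase, next to a 27.6 kcal/mol barrier in electronic energy above the complex of the two partners at ωB97M-V/def2-TZVP//B3LYP-D3(BJ)/def2-SVP in the gas phase.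

Along the path the bonds change in one stage. Return to C3, C10 and C11 at the next point: at 50% of the stretch of the path in which the bonds change, the electronic energy at B3LYP-D3(BJ)/def2-SVP in the gas phase is 27.0 kcal/mol above the complex of the two partners, with C3-C10 at 2.05 Å (bond order 0.39), C3-C11 at 1.91 Å (0.48).

The path goes on beyond the point at 50% of that stretch: the energy there is still 18.6 kcal/mol above the minimum at the product end of the path. The calculation gives a reaction energy that comes to 8.4 kcal/mol in electronic energy between the minima at the two ends of the path at B3LYP-D3(BJ)/def2-SVP in the gas phase.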